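`[Rh+2:2]<-1<-2<-3<-4(<-[n:5]5c(ncc(-c6cc(C)no6)c5-c5[cH:1]cc(C)s5)N5CCCC5)([O:6]C(=[O:4])C)<-[c]5([c]4(C)[c]3([c]1(C)[c-]25C)C)C`

Our organic partner is a pyrimidine held on Rh2 through its ring nitrogen N5, with a methylthiophene on one carbon beside N5, a pyrrolidine on the other, and a methylisoxazole further round the ring. The thiophene offers C1, with its hydrogen H1, on the carbon next to the one joined to the pyrimidine. We put the step on the board.

`[Rh+2:2]<-1<-2<-3<-4(<-[n:5]5c(ncc(-c6cc(C)no6)c5-c5[cH:1]cc(C)s5)N5CCCC5)([O:6]C(=[O:4])C)<-[c]5([c]4(C)[c]3([c]1(C)[c-]25C)C)C>>[Rh+2:2]<-1<-2<-3<-45(<-[c-]6(C)[c]4(C)[c]3([c]2(C)[c]61C)C)(<-[O:6]=C([OH:4])C)<-[n:5]1c(c(cnc1N1CCCC1)-c1cc(no1)C)-c1sc(c[c:1]15)C`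

What happens here is a carbon-hydrogen cleavage at rhodium in which a bound carboxylate takes the hydrogen. By the drawing, Rh2-C1 and H1-O4 form, and C1-H1 breaks. Behind energies and geometries stands the neural network potential OrbMol v2. At the start Rh2 holds pentamethylcyclopentadienyl and acetate; the acetate holds on through O6 and leaves O4 free. It is not drawn, but at the start C1 is in contact with Rh2. At the end, acetic acid sits on Rh2 through O6 with the former H1 on O4, and a new ring runs through Rh2, N5, the pyrimidine carbon, the thiophene carbon and C1. This is one step of the cycle, from a complex taken as formed. The complex carries a single positive charge, and no counterion was included. Opening the carboxylate chelate comes before this step and is not in the barrier.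

The forecaster worked from the drawing, the type of step and a note on the start, with no number in hand, and took the free acetate oxygen O4 as the internal base. With C1 already touching Rh2, the forecaster reasoned, part of the cost of bringing the thiophene edge to the metal was paid, and the barrier should stay moderate. The forecaster also judged that the electrophilic cationic metal should help the electron-rich C1 give up its proton through a ring of Rh2, O6, the acetate carbon, O4, H1 and C1. Against this, the forecaster weighed the pyrrolidine pressing on the methylated ring and the strain of the twisted isoxazole-bearing framework, which made flattening the new metal ring costly. For the end, the forecaster set the strong new metal-carbon bond against the lost anionic oxygen donor and judged the step about thermoneutral, perhaps a little uphill in the crowded cation. At the saddle point, the forecaster placed the proton about midway between C1 and O4, slightly late, with the metal-carbon contact near its final length but a little long from crowding.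

Now we turn to the calculation and follow the moving hydrogen. Where does H1 sit? At the start C1-H1 is 1.09 Å, at the transition state 1.32 Å. The guess of 1.36 Å for C1-H1 at the transition state came out 0.04 Å too long. H1-O4 passes from 1.30 Å at the transition state to 0.98 Å at the end. The angle C1-H1-O4 measures 171° in the transition state. Next we look at the metal. At the saddle point Rh2-C1 measures 2.19 Å; it is 2.50 Å at the start and 2.01 Å at the end. For Rh2-C1 at the saddle point the guess stood at 2.24 Å, 0.05 Å too long. Rh2-O6 is 2.11 Å at the saddle point, against 2.08 Å at the start and 2.17 Å at the end. Rh2-N5 is 2.18 Å at the start, 2.21 Å in the transition structure and 2.19 Å at the end. The angle O6-Rh2-C1 is 93° in the transition state, and the angle N5-Rh2-C1 passes from 76° at the transition state to 78° at the end.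

OrbMol v2 was fitted to ωB97M-V/def2-TZVPD; a small network trained at that level on similar steps corrected its electronic energies. What does the step cost? Gas-phase electronic energy is meant, counted from the starting form. The step takes a climb of 9.7 kcal/mol to the saddle point. The path was traced from a single starting conformer. For the barrier the forecast was 13.0 kcal/mol, 3.3 kcal/mol too high. The electronic energies contain no zero-point energy, while a hydrogen moves in this step. The end lies 8.0 kcal/mol below the start, and we write down a return barrier of 17.7 kcal/mol. The guess of 2.0 kcal/mol for end minus start ended up 10.0 kcal/mol too high.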